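Trace the step `C[C:4]#[N+:9][S-:6].C1C[C:2](=[O:7])C1>>C[C:4]1=[N:9][S:6][O:7][C:2]12CCC2` along its path, and say where its transition state lies and how high its barrier is.

The answer starts with the groups on the reacting atoms. In `C[C:4]#[N+:9][S-:6]`, C4 carries a methyl group and is triple-bonded to N9. N9 bears the formal positive charge and has S6 as its other neighbour, and S6 is a terminal atom with the formal negative charge. The second partner, `C1C[C:2](=[O:7])C1`, is a ring of four carbon atoms holding one carbonyl group. Within it, C2 is the carbonyl carbon: it is double-bonded to O7 and has a methylene group on either side. O7 is a terminal atom, like S6, and carries no formal charge.

The product `C[C:4]1=[N:9][S:6][O:7][C:2]12CCC2` holds a ring of five atoms that shares one carbon with the ring of four. Read round the new ring, the atoms run C4, N9, S6, O7, C2 and back to C4. C2 now has single bonds to C4, to O7 and to its two methylene neighbours, while C4 keeps its methyl group. N9 and S6 carry no formal charge in this structure. Two bonds form, C4-C2 and S6-O7. C2-O7 drops to a single bond, and C4-N9 is drawn triple in the reactant and double in the product. The methyl group on C4 and the methylene groups beside C2 take no part in the bond changes as drawn.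

As drawn, from left to right, this step is a 1,3-dipolar cycloaddition of a nitrile sulfide to a carbonyl group. This way round is computed here as a rival to the other one; whether partners of these two kinds take it in an experiment is not said here. The path runs in one stage.

Energies are given in electronic energy at B3LYP-D3(BJ)/def2-SVP in the gas phase, unless something else is named, and a barrier is counted from the complex of the two partners. The charges are IAO charges and the bond orders are of Wiberg's kind, in the IAO basis.

Along the path, the atom pairs to look at are C4 with C2 and S6 with O7. In the calculation, 26% into the stretch of the path in which the bonds change, the electronic energy at B3LYP-D3(BJ)/def2-SVP in the gas phase stands at 19.3 kcal/mol above the complex of the two partners; C4-C2 is 2.25 Å long (bond order 0.19), S6-O7 is 2.59 Å long (0.12).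

Where does the transition state lie? The transition state comes at 43% of the stretch of the path in which the bonds change. How far have the bond changes come there? Judged by how far the bond changes have come at the transition state, 37% on average (under 40% early, over 60% late), the transition state is early; the per cent of the stretch says where it lies on the way, which is another measure.

How high is the barrier? The calculation gives a barrier in electronic energy above the complex of the two partners at B3LYP-D3(BJ)/def2-SVP in the gas phase that comes to 23.0 kcal/mol. Beside it stands a barrier in electronic energy above the complex of the two partners at ωB97M-V/def2-TZVP//B3LYP-D3(BJ)/def2-SVP in the gas phase that comes to 27.0 kcal/mol.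

C4-C2 and S6-O7 are again the bonds to look at on the far side of the transition state. On the computed path, 76% into the stretch of the path in which the bonds change, the electronic energy at B3LYP-D3(BJ)/def2-SVP in the gas phase stands at 11.3 kcal/mol above the complex of the two partners; C4-C2 is 1.58 Å long (bond order 0.88), S6-O7 is 2.22 Å long (0.59).

At 76% of that stretch the path is not yet at its end: the energy there lies 18.3 kcal/mol above the minimum at the product end of the path. The step comes out with a reaction energy in electronic energy between the minima at the two ends of the path at B3LYP-D3(BJ)/def2-SVP in the gas phase that comes to -7.0 kcal/mol. This step's reaction energy is better taken from ωB97M-V/def2-TZVP, which on the same geometries gives -18.3 kcal/mol.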